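I start at the reactant end, with every bond still as drawn. I have two molecules. One is `[CH:2]#[N+:3][CH2-:8]`, a chain of three atoms: C2, then N3, then the methylene carbon C8. As drawn, N3 carries the positive formal charge and C8 the negative one. The other is `CC(C)C(=O)[CH:5]=[CH2:1]`. Its terminal methylene carbon is C1. Its neighbour C5 bears the carbonyl group, and an isopropyl group sits on the other side of that carbonyl.

Now the product, `CC(C)C(=O)[C@H:5]1[CH:2]=[N:3][CH2:8][CH2:1]1`. I trace its ring atom by atom: C5, C2, N3, C8, C1, then round again to C5. That is a five-membered ring. I compare it with the two reactants. C2-C5 forms. C8-C1 forms. C5-C1 drops to a single bond, and C2-N3 drops from a triple to a double bond. The carbonyl and the isopropyl group come through unchanged, hanging on C5.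

I write down what is open. How long are the two forming contacts at the start of the stretch in which the bonds change? How high is the barrier? Where on the path does the transition state lie? How far along does each forming bond reach the midpoint of its change? Does the path have a single stage or several?

I need conventions before I touch a value. For all that follows, energies are given in electronic energy at B3LYP-D3(BJ)/def2-SVP in the gas phase, unless something else is named, and a barrier is counted from the complex of the two partners. Also, charges are IAO charges and bond orders are Wiberg bond orders in the IAO basis.

I go to the start of the stretch and look at the two gaps between the molecules, from C2 to C5 and from C8 to C1. In the calculation, 1% into the stretch of the path in which the bonds change, the electronic energy at B3LYP-D3(BJ)/def2-SVP in the gas phase stands at 2.0 kcal/mol above the complex of the two partners; C2-C5 is 2.83 Å long (bond order 0.05), C8-C1 is 2.77 Å long (0.08).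

Next I want the top of the path. The transition state, with the carbonyl group s-cis to the reacting C5-C1 double bond, stands at a 4.8 kcal/mol barrier in electronic energy above the complex of the two partners at B3LYP-D3(BJ)/def2-SVP in the gas phase. A second treatment on the same geometry yields a 6.5 kcal/mol barrier in electronic energy above the complex of the two partners at ωB97M-V/def2-TZVP//B3LYP-D3(BJ)/def2-SVP in the gas phase.

Where does that top sit? According to the computed path, the transition state lies at 30% of the stretch of the path in which the bonds change. By the bond changes themselves, judged by how far the bond changes have come, the transition state is early.

Now the two forming bonds, one at a time. For one of them, C8-C1 reaches half of its change at 45% of the stretch of the path in which the bonds change. For the other, C2-C5 reaches half of its change at 60% of that stretch.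

What about the shape of the whole profile? Here the path has a single stage.

I move past the top to the product side. There I look again at the same two contacts and at the energy. Computed there, 74% into the stretch of the path in which the bonds change, the electronic energy at B3LYP-D3(BJ)/def2-SVP in the gas phase stands at 26.3 kcal/mol below the complex of the two partners; C2-C5 is 2.08 Å long (bond order 0.64), C8-C1 is 1.74 Å long (0.89).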